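`N[CH:3]=[O:6].C=C(C)[CH:1](C)[NH2:8]`

Notes to self on the transfer of two hydrogens from an amine to formamide. The ring in which everything happens has six atoms: C1, H1, C3, O6, H8, N8, and back to C1. The whole reaction with labels is `N[CH:3]=[O:6].C=C(C)[CH:1](C)[NH2:8]>>N[CH2:3][OH:6].[H]/[N:8]=[C:1](\C)C(=C)C`.

The amine `C=C(C)[CH:1](C)[NH2:8]` carries H1 on C1 and H8 on N8, and C1 and N8 are directly joined. The partner `N[CH:3]=[O:6]` offers the carbonyl pair C3 and O6. Reading the drawn structures: C3-H1 forms and O6-H8 forms, H1-C1 breaks and H8-N8 breaks. In the same step C1-N8 rises to a double bond, which gives the imine `[H]/N=C(\C)C(=C)C`, and C3-O6 drops to a single bond, which gives `NCO`. Two hydrogens cross from one molecule to the other, one between carbons, one from nitrogen to oxygen.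

Questions to carry along the path. Is there a stop on the way, or one pass over one saddle point? Where in the stretch of bond changes does the transition state sit? Which of the two hydrogens has come further at that point? How high is the barrier?

Two conventions to fix for rereading: by bond order is meant the Wiberg bond order in the IAO basis, and energies are given in electronic energy at B3LYP-D3(BJ)/def2-SVP in the gas phase, unless something else is named, and a barrier is counted from the complex of the two partners.

On the overall shape, the path runs in one stage.

Now the reactant end of the stretch. What to look at: how close H1 stands to C3, how close H8 stands to O6, and what the two old bonds to hydrogen hold. The calculation finds that 2% into the stretch of the path in which the bonds change, the electronic energy at B3LYP-D3(BJ)/def2-SVP in the gas phase stands at 19.8 kcal/mol above the complex of the two partners; C3-H1 is 1.79 Å long (bond order 0.07), O6-H8 is 1.75 Å long (0.07), H1-C1 is 1.12 Å long (0.84), H8-N8 is 1.02 Å long (0.85).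

Next thing to look at is the region at the top of the profile, and there the same four bonds again, each hydrogen between its old and its new atom. Here, 52% into that stretch the energy stands at 46.8 kcal/mol; C3-H1 is 1.27 Å long (bond order 0.59), O6-H8 is 1.35 Å long (0.30), H1-C1 is 1.54 Å long (0.32), H8-N8 is 1.15 Å long (0.60).

Where exactly is the saddle point? In the computed path, the transition state comes at 54% of the stretch of the path in which the bonds change, and judged by how far the bond changes have come, the transition state is central.

Then the question of the two hydrogens against each other. For the carbon-to-carbon hydrogen, H1-C1 and C3-H1 are about equally far along at the transition state. For the hydrogen between nitrogen and oxygen, H8-N8 and O6-H8 are about equally far along at the transition state. Comparing the two new bonds, at the transition state, O6-H8 is less advanced than C3-H1; comparing the two old ones, at the transition state, H8-N8 is less advanced than H1-C1.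

It helps to pin each bond to its own midpoint as well. On the H1 side, H1-C1 is half changed at 44% of the stretch of the path in which the bonds change and C3-H1 is half changed at 46% of that stretch. On the H8 side, H8-N8 is half changed at 57% of that stretch and O6-H8 is half changed at 58% of that stretch.

Last question, the height. The top of this path corresponds to a barrier of 47.0 kcal/mol in electronic energy above the complex of the two partners at B3LYP-D3(BJ)/def2-SVP in the gas phase. A single-point energy on the same geometries yields a barrier of 54.0 kcal/mol in electronic energy above the complex of the two partners at ωB97M-V/def2-TZVP//B3LYP-D3(BJ)/def2-SVP in the gas phase.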